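`CS(=O)(=O)[C:7]([CH:8]=[CH2:9])=[CH2:5].COC(=O)OC[CH:2]=[O:1]`

We begin with the ring of six reacting atoms in which the bonds change at the saddle point: C9, C8, C7, C5, O1 and C2, in an endo transition state. Written out, the step runs `CS(=O)(=O)[C:7]([CH:8]=[CH2:9])=[CH2:5].COC(=O)OC[CH:2]=[O:1]>>COC(=O)OC[C@@H:2]1[CH2:9][CH:8]=[C:7](S(C)(=O)=O)[CH2:5][O:1]1`. As drawn, from left to right, this step is a hetero-Diels-Alder reaction of a diene with a heterodienophile.

Let us read the drawing. C2 is the aldehyde carbon, O1 is its oxygen, and C7 carries the methylsulfonyl group. C9-C2 forms, and C5-O1 forms. C2-O1 drops to a single bond, C9-C8 drops to a single bond, C7-C5 drops to a single bond, and C8-C7 rises to a double bond.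

The saddle point and the minima on both sides are optimised at B3LYP-D3(BJ)/def2-SVP. Every other level we bring to the board is a single point on those structures. How high is the barrier at each level, and how far apart do the values lie for this one saddle point?

The setting, unless another is named: electronic energy, B3LYP-D3(BJ)/def2-SVP, the gas phase, with a barrier measured from the separated molecules. On the geometry's own level, we write down a 10.4 kcal/mol barrier above the separated molecules, in electronic energy at B3LYP-D3(BJ)/def2-SVP in the gas phase. The opening single point brings a 22.5 kcal/mol barrier above the separated molecules, in electronic energy at B3LYP/def2-SVP//B3LYP-D3(BJ)/def2-SVP in the gas phase. A change of basis set brings a 9.8 kcal/mol barrier above the separated molecules, in electronic energy at B3LYP-D3(BJ)/6-31G(d)//B3LYP-D3(BJ)/def2-SVP in the gas phase. Next on the board comes a 13.9 kcal/mol barrier above the separated molecules, in electronic energy at M06-2X/6-31G(d)//B3LYP-D3(BJ)/def2-SVP in the gas phase. Beside it we place a 9.8 kcal/mol barrier above the separated molecules, in electronic energy at PBE0-D3(BJ)/def2-SVP//B3LYP-D3(BJ)/def2-SVP in the gas phase. The list of barriers closes with a 17.4 kcal/mol barrier above the separated molecules, in electronic energy at ωB97X-D/6-311+G(d,p)//B3LYP-D3(BJ)/def2-SVP in the gas phase.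

Now the reaction energies, in the same order of levels. We start from a -35.5 kcal/mol reaction energy between the separate, relaxed molecules of the two sides, in electronic energy at B3LYP-D3(BJ)/def2-SVP in the gas phase. The single points then give a -24.1 kcal/mol reaction energy between the separate, relaxed molecules of the two sides, in electronic energy at B3LYP/def2-SVP//B3LYP-D3(BJ)/def2-SVP in the gas phase, and a -35.0 kcal/mol reaction energy between the separate, relaxed molecules of the two sides, in electronic energy at B3LYP-D3(BJ)/6-31G(d)//B3LYP-D3(BJ)/def2-SVP in the gas phase. Under these we write a -40.0 kcal/mol reaction energy between the separate, relaxed molecules of the two sides, in electronic energy at M06-2X/6-31G(d)//B3LYP-D3(BJ)/def2-SVP in the gas phase. Our board also carries a -43.1 kcal/mol reaction energy between the separate, relaxed molecules of the two sides, in electronic energy at PBE0-D3(BJ)/def2-SVP//B3LYP-D3(BJ)/def2-SVP in the gas phase. Its last entry is a -33.6 kcal/mol reaction energy between the separate, relaxed molecules of the two sides, in electronic energy at ωB97X-D/6-311+G(d,p)//B3LYP-D3(BJ)/def2-SVP in the gas phase.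

What separates each barrier from the one on the geometry's own level? We go through the levels again, one line at a time. From B3LYP-D3(BJ)/def2-SVP to B3LYP/def2-SVP//B3LYP-D3(BJ)/def2-SVP the barrier, counted from the separated molecules, rises by 12.1 kcal/mol; both barriers are in electronic energy in the gas phase. On the next line, from B3LYP-D3(BJ)/def2-SVP to B3LYP-D3(BJ)/6-31G(d)//B3LYP-D3(BJ)/def2-SVP the barrier, counted from the separated molecules, moves by 0.6 kcal/mol: the two values count as about the same; both barriers are in electronic energy in the gas phase. Then, from B3LYP-D3(BJ)/def2-SVP to M06-2X/6-31G(d)//B3LYP-D3(BJ)/def2-SVP the barrier, counted from the separated molecules, rises by 3.5 kcal/mol; both barriers are in electronic energy in the gas phase. The line below says that from B3LYP-D3(BJ)/def2-SVP to PBE0-D3(BJ)/def2-SVP//B3LYP-D3(BJ)/def2-SVP the barrier, counted from the separated molecules, moves by 0.6 kcal/mol: the two values count as about the same; both barriers are in electronic energy in the gas phase. To close the board, from B3LYP-D3(BJ)/def2-SVP to ωB97X-D/6-311+G(d,p)//B3LYP-D3(BJ)/def2-SVP the barrier, counted from the separated molecules, rises by 7.0 kcal/mol; both barriers are in electronic energy in the gas phase.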